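`CC/[CH:9]=[N+:8](/C)[O-:7].C/[CH:5]=[CH:4]\OC(F)(F)F`

What does one group on C9 do to the barrier of a ring closure? The ethyl member starts from `CC/[CH:9]=[N+:8](/C)[O-:7]` and `C/[CH:5]=[CH:4]\OC(F)(F)F` and runs as `CC/[CH:9]=[N+:8](/C)[O-:7].C/[CH:5]=[CH:4]\OC(F)(F)F>>CC[C@H:9]1[N:8](C)[O:7][C@H:4](OC(F)(F)F)[C@@H:5]1C`. C9-C5 forms, O7-C4 forms, and a ring of five atoms closes through C9, N8, O7, C4 and C5. As drawn, C9-N8 drops to a single bond and C5-C4 drops to a single bond. The acetyl member keeps the alkene and this frame; its dipole is `CC(=O)/[CH:9]=[N+:8](/C)[O-:7]`, with an acetyl group on C9 where the ethyl member has its ethyl group. The change sits directly on an atom that gains a bond, and that atom stands next to N8, the middle atom of the dipole.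

How far does the barrier respond to this swap? Does the carbon that carries the new group look different at the transition state, and does the oxygen at the other end of the dipole? Where does each reaction end?

Energies throughout follow one convention: unless something else is named, barriers are counted from the separated molecules and given in electronic energy, in the gas phase, at ωB97M-V/def2-TZVP//B3LYP-D3(BJ)/def2-SVP. In the calculation, from the acetyl member to the ethyl member the barrier in electronic energy above the separated molecules at ωB97M-V/def2-TZVP//B3LYP-D3(BJ)/def2-SVP in the gas phase goes up by 1.4 kcal/mol, from 15.0 kcal/mol to 16.4 kcal/mol.

Now the two transition states. In both members the reacting atoms form a ring of five atoms with an endo shape, and in the acetyl member the carbonyl group on C9 is s-trans. Throughout what comes next, by bond order is meant the Wiberg bond order in the IAO basis, by charge the IAO charge, at B3LYP-D3(BJ)/def2-SVP. The transition state is early in both members. Across the reacting atoms, the two members are about the same in the mean share of their change in bond order that the two forming bonds have made, the charge on C5, the charge on C4 and the synchronicity, all at the transition state.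

The swap was made on C9. The bond to ask about now is C9-C5, through the charge on its dipole end. The charge on C9 at the transition state of the ethyl member, -0.02 e, is more positive than that at the transition state of the acetyl member, -0.08 e. The other forming bond, O7-C4, starts from the oxygen end of the dipole. There the optimised structures have O7 with a charge of -0.45 e at the transition state of the ethyl member and O7 with a charge of -0.43 e at the transition state of the acetyl member.

Where does the step end once the ring has closed? The reaction energy in electronic energy between the separate, relaxed molecules of the two sides at ωB97M-V/def2-TZVP//B3LYP-D3(BJ)/def2-SVP in the gas phase for the acetyl member, -39.3 kcal/mol, and that for the ethyl member, -39.0 kcal/mol, are about the same.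

One question remains: how far does the gap between the barriers hang on the level of theory? The barrier in electronic energy above the separated molecules at B3LYP-D3(BJ)/def2-SVP in the gas phase for the acetyl member, 9.9 kcal/mol, and that for the ethyl member, 10.0 kcal/mol, are about the same.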